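Start with what the drawings show. One partner is `Br[C:5]#[N+:3][O-:8]`, a short chain of three reacting atoms: C5 carries the bromine and is triply bonded to N3, N3 has the formal positive charge, and O8 at the other end has the negative one. The other partner is `C[C:9](C)=[CH:2]C=O`. Its double bond runs between C9 and C2. C9 bears two methyl groups and no hydrogen. C2 bears one hydrogen and the aldehyde group.

The product is `C[C:9]1(C)[C:5](Br)=[N:3][O:8][C@H:2]1C=O`, a ring of five atoms as drawn. Reading round it, C9 is joined to C5, C5 to N3, N3 to O8, O8 to C2, and C2 back to C9. Two bonds form, then: C5-C9 is a new bond between the bromine-bearing carbon and the dimethyl carbon, and O8-C2 is a new bond between the oxygen and the carbon next to the aldehyde. Within the chain, C5-N3 drops to a double bond. In the alkene, C9-C2 drops to a single bond. The formal charges on N3 and O8 are gone in the product. In the calculation the reacting atoms form a ring of five atoms at the transition state, with the aldehyde's carbonyl group s-cis to the reacting C9-C2 double bond.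

That leaves several things open. Where along the path does the transition state lie? How long are the two new bonds there? How high is the barrier? Do the two new bonds change together or one after the other?

Two conventions are needed for the walk along the path. For the energies, unless something else is named, an energy here is an electronic energy at B3LYP-D3(BJ)/def2-SVP in the gas phase, and a barrier is counted from the complex of the two partners. For the rest, the bond orders are of Wiberg's kind, in the IAO basis and the charges are IAO charges.

The place to look at is the top of the energy profile, with an eye on the two gaps that have to close, carbon to carbon and oxygen to carbon. In the computed path, 28% into the stretch of the path in which the bonds change, the electronic energy at B3LYP-D3(BJ)/def2-SVP in the gas phase stands at 11.8 kcal/mol above the complex of the two partners; C5-C9 is 2.21 Å long (bond order 0.29), O8-C2 is 2.40 Å long (0.18). The climb to this point is a barrier in electronic energy above the complex of the two partners at B3LYP-D3(BJ)/def2-SVP in the gas phase that comes to 11.8 kcal/mol. On the same geometries, the second method returns a barrier in electronic energy above the complex of the two partners at ωB97M-V/def2-TZVP//B3LYP-D3(BJ)/def2-SVP in the gas phase that comes to 15.5 kcal/mol.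

Next, the far end of the stretch, where the question is what the same two contacts look like once the ring of the product is there, and where the energy stands relative to the starting complex. Here 99% into the stretch of the path in which the bonds change, the electronic energy at B3LYP-D3(BJ)/def2-SVP in the gas phase stands at 28.6 kcal/mol below the complex of the two partners; C5-C9 is 1.55 Å long (bond order 0.95), O8-C2 is 1.59 Å long (0.84).

What remains is the sequence of the two new bonds, followed over the whole path. On that, the calculation finds that along the path C5-C9 changes before O8-C2.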